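The forecaster could see the drawn structures, the bonds that change, the level, the medium and the question asked, and it could see no number of the calculation: neither a barrier nor a length. We put the same drawing on the board: `CC(=O)NCC[N@H+:9](CCNC(=O)Cn1cnc2c(=O)[nH]c(N)nc21)[C@@:1](Oc1ccccc1)(OC(C)(C)C)[O-:5].c1ccc[nH:8][c:4]1=[O:2]>>O=C(NCC[N:9](CCNC(Cn1cnc2c(=O)[nH]c(N)nc12)=O)[C@@:1](OC(C)(C)C)([OH:5])Oc1ccccc1)C.[c:4]1(cccc[n:8]1)[OH:2]`

The step is a proton relay by way of 2-pyridone which converts a zwitterionic tetrahedral adduct into the neutral form.

Let us read the drawing slowly. C1 carries O5, N9, a phenoxy group and a tert-butoxy group. N9 bears H9 and a formal positive charge, and O5 bears a formal negative charge. The two chains on N9 carry no reacting label. The pyridone is a six-membered ring with H8 on N8 and with O2 on C4, the ring atom next to N8. On the right of the arrow, the former H8 sits on O5 and the former H9 sits on O2, and both formal charges are gone. O5-H8 and H9-O2 form, while N9-H9 and N8-H8 break.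

Now we follow the forecaster's thinking. The forecaster reasoned that the charge-separated reactant should be poorly stabilised. It reasoned that neutralising that charge should be strongly downhill. The forecaster judged the alkoxide on C1 to be very basic. It judged the ammonium at N9 to be unusually acidic. The forecaster expected the pyridone to be tightly held at both ends, so that little reorganisation would be needed. It judged that this driving force would keep the barrier down, and it expected the cost to come mainly from the tautomer change of the pyridone.

For the lengths, the forecaster argued that the transfer should be concerted but asynchronous. The forecaster expected H8 to move first toward the basic alkoxide at O5. It expected H9 to be in flight at the transition state, pulled from N9 by negative charge developing on O2. The forecaster reasoned that an exothermic step should leave this hydrogen only partly transferred. It expected N9-H9 to be moderately stretched, and it expected the forming H9-O2 contact to be longer than N9-H9.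

Now we turn to the numbers.

The source of both energies and geometries is OrbMol v2, which is a neural network potential.

Throughout, the scale is gas-phase electronic energy, from the minimum at the start of the path, where nothing else is named; at the start of the path the molecules form a single complex.

For the step as a whole we have a reaction energy of 3.4 kcal/mol between the two end minima, where the products lie together as one complex. At this level the step is uphill between these minima, so the guess of a downhill step did not hold. The saddle point comes with a barrier that comes to 8.9 kcal/mol. The blind forecast of 3.0 kcal/mol for the barrier lies 5.9 kcal/mol under the calculated value. The path was traced from a single starting conformer.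

Next we look at the geometry, and we begin with H8. The two outer pictures give N8-H8 at 1.04 Å at the start of the path and O5-H8 at 1.00 Å at the end of the path. At the transition state this proton stands between N8 and O5, with N8-H8 at 1.22 Å at the saddle and O5-H8 at 1.26 Å at the saddle. For the next numbers, GFN2-xTB yielded the bond orders, of Wiberg's kind. In that same picture we find a bond order of 0.49 for N8-H8 at the transition state and a bond order of 0.38 for O5-H8. The carbon-oxygen bonds at the two oxygens show a bond order of 1.15 for C1-O5 and a bond order of 1.23 for O2-C4.

Now we come to H9. Its saddle point has a bond order of 0.32 for N9-H9 and a bond order of 0.55 for H9-O2. Its two outer pictures give N9-H9 of length 1.04 Å in the path's first minimum and H9-O2 at 1.00 Å at the product end. At the saddle point H9 stands between N9 and O2, and the side toward N9 shows N9-H9 of length 1.39 Å at the saddle. The guess of 1.17 Å for N9-H9 is 0.22 Å shorter than the calculated value. The side toward O2 shows H9-O2 measuring 1.14 Å in the transition structure. The forecast of 1.38 Å for H9-O2 is 0.24 Å longer than the calculated value. The guess that H8 would move first did not hold, since H9 is further transferred at the saddle. The potential stands in for ωB97M-V/def2-TZVPD. A shift fitted to DFT on like steps lowered the energy of the saddle point by three tenths of a kcal/mol.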